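Let us stand at the reactant end of the path, with `c1cncc([N+:5]([CH-:4][CH:9]=[CH2:7])=[CH2:6])c1` on the board. N5 carries the pyridine ring through one of its ring carbons and has two other neighbours. One is C6, a methylene end joined to N5 by a double bond. The other is C4, a carbon that bears a formal negative charge, while N5 bears the formal positive charge. From C4 a vinyl group runs on: C4 is singly bonded to C9, and C9 is doubly bonded to the terminal carbon C7. Reading along the connections we meet C6, N5, C4, C9 and C7, an open chain of five atoms with C6 and C7 at its two ends.

Now the whole change as drawn: `c1cncc([N+:5]([CH-:4][CH:9]=[CH2:7])=[CH2:6])c1>>c1cncc([N:5]2[CH:4]=[CH:9][CH2:7][CH2:6]2)c1`. As drawn, from left to right, this step is a 1,5-electrocyclisation of a C-vinyl azomethine ylide.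

On the right the two ends of the chain are joined. C6-C7 forms, and a ring closes with five ring atoms: N5, C4, C9, C7 and C6. The drawing marks one new bond, and no bond breaks. In the same step, C4-C9 rises to a double bond, C9-C7 drops to a single bond and N5-C6 drops to a single bond. Both formal charges are gone on the right, and the pyridine ring is drawn alike on both sides.

We need two conventions on the board. What follows is electronic energy at B3LYP-D3(BJ)/def2-SVP in the gas phase wherever nothing else is named, with each barrier counted from the minimum at the reactant end of the path. The bond orders are of Wiberg's kind, in the IAO basis and the charges are IAO charges.

Now we walk the path from the reactant end. Where does the transition state lie? The transition state comes at 35% of the stretch of the path in which the bonds change. We keep our eyes on C6 and C7, the two ends of the chain. How far apart are they at that place, and what is the energy there? At 35% of the stretch of the path in which the bonds change the electronic energy at B3LYP-D3(BJ)/def2-SVP in the gas phase is 8.7 kcal/mol above the minimum at the reactant end of the path, with C6-C7 at 2.49 Å (bond order 0.43).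

How high is the barrier? The climb comes out as an 8.7 kcal/mol barrier in electronic energy above the minimum at the reactant end of the path at B3LYP-D3(BJ)/def2-SVP in the gas phase. Beside it stands an 8.1 kcal/mol barrier in electronic energy above the minimum at the reactant end of the path at ωB97M-V/def2-TZVP//B3LYP-D3(BJ)/def2-SVP in the gas phase. And is this transition state early or late? Judged by how far the bond change has come at the transition state, 31% (under 40% early, over 60% late), the transition state is early; the per cent of the stretch says where it lies on the way, which is another measure. The path has a single stage.

Where on the path does C6-C7 reach the midpoint of its change? C6-C7 reaches half of its change at 49% of the stretch of the path in which the bonds change.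

Then we return to C6 and C7 once again. At 72% of the stretch of the path in which the bonds change the electronic energy at B3LYP-D3(BJ)/def2-SVP in the gas phase is 6.2 kcal/mol below the minimum at the reactant end of the path, with C6-C7 at 2.07 Å (bond order 0.83). At 72% of that stretch the path is not yet at its end: the energy there lies 37.5 kcal/mol above the minimum at the product end of the path. The step as a whole has a reaction energy in electronic energy between the minima at the two ends of the path at B3LYP-D3(BJ)/def2-SVP in the gas phase that comes to -43.7 kcal/mol.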